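What barrier does the calculation give for this step of methanol with an imine, and how much does that number depend on the kind of calculation?

Let us begin with what stands at the reacting atoms in the reaction as drawn: `[CH3:9][OH:8].C/[N:3]=[CH:5]/CC1CCCC1>>[CH2:9]=[O:8].C[NH:3][CH2:5]CC1CCCC1`. The step drawn here, read from left to right, is an uncatalysed transfer of two hydrogens from an alcohol to an imine.

On the left, methanol `[CH3:9][OH:8]` is the alcohol. C9 carries three hydrogens, H9 among them, and its one other neighbour is O8, which carries H8. The imine `C/[N:3]=[CH:5]/CC1CCCC1` has its double bond between N3 and C5. N3 carries a methyl group. C5 carries one hydrogen and a methylene group. That methylene is attached to a cyclopentane ring of five carbons.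

Now follow the two hydrogens that travel. They start on neighbouring atoms of methanol, C9 and O8, and they arrive on neighbouring atoms of the imine, C5 and N3. H9 passes from carbon to carbon: the H9-C9 bond breaks and the H9-C5 bond forms. H8 passes from oxygen to nitrogen: the O8-H8 bond breaks and the H8-N3 bond forms. Between the heavy atoms, C9-O8 rises to a double bond and C5-N3 drops to a single bond. The methyl group, the methylene group and the cyclopentane ring keep all their bonds.

The products are formaldehyde `[CH2:9]=[O:8]` and the secondary amine `C[NH:3][CH2:5]CC1CCCC1`. In formaldehyde, C9 bears two hydrogens and O8 bears none. In the amine, N3 bears the former H8 beside its methyl group, and C5 now bears two hydrogens, the former H9 being the new one.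

Electronic energies in the gas phase, barriers from the separated molecules; both levels on geometries from B3LYP-D3(BJ)/def2-SVP. The barrier of this step: 19.1 kcal/mol at B3LYP-D3(BJ)/def2-SVP; 24.9 kcal/mol at B3LYP-D3(BJ)/def2-TZVP; the move, +5.8 kcal/mol. Its class, 76 steps computed alike, has a median of +5.8 kcal/mol for that change, with eight of ten from +5.0 kcal/mol to +6.8 kcal/mol: this step lies inside that span. For a next step of this class computed alike: add the class's median to the barrier at B3LYP-D3(BJ)/def2-SVP and allow for 1.0 kcal/mol: in eight of ten or more of these steps the sum lay that near the barrier at B3LYP-D3(BJ)/def2-TZVP. On this step itself 19.1 kcal/mol with the median added gives 24.9 kcal/mol, 0.0 kcal/mol from the 24.9 kcal/mol at B3LYP-D3(BJ)/def2-TZVP: within that allowance; taken as it is, the barrier at B3LYP-D3(BJ)/def2-SVP misses that at B3LYP-D3(BJ)/def2-TZVP by 5.8 kcal/mol; this step is one of the 76 steps counted.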